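The groups on the reacting atoms can be read straight off the drawn step, `C/[N:5]=[N+:4](\C)[N-:6]C(=O)C(F)(F)F.N#CC[C:9]#[CH:2]>>C[N:5]1[N:4](C)[N:6](C(=O)C(F)(F)F)[CH:2]=[C:9]1CC#N`.

As drawn, from left to right, this step is a 1,3-dipolar cycloaddition of an azimine to an alkyne.

What stands on the three nitrogens of the azimine? In `C/[N:5]=[N+:4](\C)[N-:6]C(=O)C(F)(F)F` they form a chain, N5, N4, N6. N5 carries a methyl group and is double-bonded to N4. N4 carries a second methyl group and the formal positive charge. N6 carries the formal negative charge and a trifluoroacetyl group, joined through its carbonyl carbon.

What stands on the two carbons of the alkyne? In `N#CC[C:9]#[CH:2]` the end atom C2 carries one hydrogen. C9 carries a methylene group, and that methylene carries a cyano group, which puts the cyano group one carbon away from C9.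

Which bonds change? Two bonds form: N5-C9 joins the methyl-bearing end of the nitrogen chain to the alkyne carbon with the methylene group, and N6-C2 joins the acylated end to the carbon with the hydrogen. N5-N4 drops to a single bond. C9-C2, triple in the alkyne, is double in the product.

What does the product look like? The drawing of `CN1C(CC#N)=CN(C(=O)C(F)(F)F)N1C` is a ring of three nitrogens and two carbons, and it carries no formal charges.

All barriers rest on electronic energies from B3LYP-D3(BJ)/def2-SVP; each barrier stands above the separated molecules; the geometries are those optimised in the gas phase, and a solvent model enters by single-point energies on them. For this step the calculation gives a barrier of 4.6 kcal/mol in the gas phase and of 8.5 kcal/mol in a conductor-like polarizable continuum model of toluene; that makes a shift of +3.9 kcal/mol. Across the 406 steps counted in this class, the same change of medium shifts the barrier by +2.0 kcal/mol in the median, and by +0.8 kcal/mol to +3.3 kcal/mol in eight of ten; this step is one of the counted; it lies above that span. Where a further step of this class comes in, the class's rule gives that step's barrier in the conductor-like model of toluene as the one in the gas phase plus 2.0 kcal/mol, in most cases within 1.3 kcal/mol (so far does the span reach from its median); the margin is on the shift alone, not on how true the continuum model is; at 1.3 kcal/mol the margin is over half of the median's 2.0 kcal/mol: the rule says which way the barrier shifts rather than how far. Taking this step as the case, 4.6 kcal/mol plus 2.0 kcal/mol is 6.6 kcal/mol; computed in the conductor-like model of toluene, the barrier is 8.5 kcal/mol, a distance of 1.9 kcal/mol, outside the margin; had nothing been added, 3.9 kcal/mol would lie between the two.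

How often such an estimate holds was counted on some computed cases of the class; for further cases it may hold less often.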